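`[H]/N=[C:2](/C)[C:1](N)(N)[CH2:3][OH:9]`

Which bonds have to be made and which broken among C1, C2, C3 and O9? The reaction as drawn is `[H]/N=[C:2](/C)[C:1](N)(N)[CH2:3][OH:9]>>N[C:1](N)=[CH2:3].[H]/N=[C:2](/C)[OH:9]`. The bonds that change in this step: a carbon-oxygen bond forms, a carbon-carbon bond breaks, a carbon-oxygen bond breaks and a carbon-carbon single bond becomes a double bond; the members of its class, steps that start from one molecule, drawn from two public data sets and recomputed here, share this pattern. In the steps of one class the same bonds change and the same ones share an atom; the members have at most 10 non-hydrogen atoms.

What stands at the reacting atoms of the single reactant? C1 is a saturated carbon with four single bonds: two to amino groups, one to C2 and one to C3. C2 is an imine carbon, with a methyl group and a double bond to a nitrogen that carries one hydrogen. C3 is a methylene carbon, and its hydroxyl group has O9 as its oxygen.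

Which labelled bonds change? C2-O9 forms, C1-C2 and C3-O9 break, and C1-C3 rises to a double bond. At the saddle point of the calculation, the reacting atoms C1, C2, O9 and C3 form a ring of four atoms.

What comes out of the step? One molecule becomes two. The first is an alkene, in which C1 now bears its two amino groups and a double bond to the methylene carbon C3. The second is a small imine, in which C2 now bears the hydroxyl group through O9 where C1 stood.

Counted from the minimum at the reactant end of the path: electronic energies, gas phase, geometries from B3LYP-D3(BJ)/def2-SVP throughout. From B3LYP-D3(BJ)/def2-SVP to ωB97M-V/def2-TZVP this step's barrier goes from 76.5 kcal/mol to 79.9 kcal/mol: by +3.4 kcal/mol. That move has a median of +3.6 kcal/mol in its class (343 steps computed alike) and runs from +0.9 kcal/mol to +6.6 kcal/mol in eight of ten: this step lies inside that span. For a next step computed alike expect the barrier at ωB97M-V/def2-TZVP within 3.0 kcal/mol of its barrier at B3LYP-D3(BJ)/def2-SVP plus the class's median: eight of ten or more of the counted steps lay inside. This step's own barriers, 76.5 kcal/mol at B3LYP-D3(BJ)/def2-SVP and 79.9 kcal/mol at ωB97M-V/def2-TZVP, differ by 3.4 kcal/mol; adding the median gives 80.1 kcal/mol and leaves 0.2 kcal/mol: within the allowance. This step belongs to the 343 steps counted.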